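`C[N-:2][N+:6]#[C:4]c1ccc(F)cc1.CO[C:7]#[CH:1]`

A methyl group sits on N2, a para-fluorophenyl group on C4 and a methoxy group on C7 in the reaction as drawn: `C[N-:2][N+:6]#[C:4]c1ccc(F)cc1.CO[C:7]#[CH:1]>>CO[c:7]1[c:4](-c2ccc(F)cc2)[n:6][n:2](C)[cH:1]1`. The step drawn here, read from left to right, is a 1,3-dipolar cycloaddition of a nitrile imine to an alkyne.

What is each molecule? The nitrile imine `C[N-:2][N+:6]#[C:4]c1ccc(F)cc1` offers a chain of three reacting atoms, N2, N6 and C4. N2 bears the methyl group and a formal negative charge, while N6 bears a formal positive charge and is triple-bonded to C4. In the para-fluorophenyl group, the fluorine stands opposite the ring carbon attached to C4. The alkyne `[CH:1]#[C:7]OC` is terminal, and its two carbons are C7 and C1: C7 bears the methoxy group through oxygen, and C1 bears a hydrogen.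

Which bonds change? Two bonds form, C4-C7 and N2-C1. The carbon end of the nitrile imine meets the alkyne carbon bearing the methoxy group, and the nitrogen end meets the alkyne carbon bearing the hydrogen. C4-N6 and C7-C1, each triple as drawn on the left, become ring bonds on the right.

What is new in the product? `CO[c:7]1[cH:1][n:2](C)[n:6][c:4]1-c1ccc(F)cc1` has a new five-membered ring of C7, C4, N6, N2 and C1, with its two nitrogens adjacent. N6 carries no substituent, and neither nitrogen carries a formal charge.

Both barriers are electronic energies in the gas phase, counted from the separated molecules, on geometries from B3LYP-D3(BJ)/def2-SVP. Between B3LYP/def2-SVP and B3LYP-D3(BJ)/def2-SVP this step's barrier moves by -6.2 kcal/mol: from 9.3 kcal/mol to 3.1 kcal/mol. Its class, 112 steps computed alike, has a median of -6.0 kcal/mol for that change, with eight of ten from -7.6 kcal/mol to -4.8 kcal/mol: this step lies inside that span. With the median of the class added, the barrier at B3LYP/def2-SVP met the one at B3LYP-D3(BJ)/def2-SVP within 1.6 kcal/mol in eight of ten or more of the counted steps; the same sum and allowance serve for a next step computed alike. Taken as it is, this step's barrier at B3LYP/def2-SVP misses the one at B3LYP-D3(BJ)/def2-SVP by 6.2 kcal/mol; with the median added the sum reads 3.3 kcal/mol and misses by 0.2 kcal/mol: within the allowance. The 112 steps counted do not include this step.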